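In `[CH:6]#[N+:1][CH2-:4].COC(OC)[CH:8]=[C:2](C)C>>COC(OC)[C@@H:8]1[CH:6]=[N:1][CH2:4][C:2]1(C)C` the carbon C8 carries a dimethoxymethyl group, and its double-bond partner C2 carries two methyl groups. In `[CH:6]#[N+:1][CH2-:4].CCOC(=O)[CH:8]=[C:2](C)C>>CCOC(=O)[C@H:8]1[CH:6]=[N:1][CH2:4][C:2]1(C)C` the two methyl groups on C2 stay and C8 carries an ethoxycarbonyl group. Both members share the other reactant, `[CH:6]#[N+:1][CH2-:4]`. Two bonds form, C6-C8 and C4-C2, and a ring closes through N1. The one change stands on an atom that gains a bond.

What should the change do to the barrier? The forecaster reasoned that the carbanion end of the shared reactant would make it a nucleophilic partner. It reasoned that the more electron-poor alkene should react more readily. The ethoxycarbonyl group was thought to conjugate with the double bond and to delocalize charge arriving at C8. The forecaster judged that the dimethoxymethyl group would leave the alkene essentially unactivated. The forecaster expected the lower barrier for the ethoxycarbonyl member and also guessed the size of the gap.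

The level is ωB97M-V/def2-TZVP//B3LYP-D3(BJ)/def2-SVP in the gas phase, the energies are given in electronic energy and a barrier is counted from the separated molecules, unless something else is named. On the ordering of the two barriers, the blind forecast that the ethoxycarbonyl member would have the lower barrier holds: the barrier in electronic energy above the separated molecules at ωB97M-V/def2-TZVP//B3LYP-D3(BJ)/def2-SVP in the gas phase for the ethoxycarbonyl member, 7.9 kcal/mol, is lower than that for the dimethoxymethyl member, 10.0 kcal/mol. The blind forecast of 5.0 kcal/mol for the gap by which the ethoxycarbonyl member would lie below the other, both barriers taken in electronic energy above the separated molecules at ωB97M-V/def2-TZVP//B3LYP-D3(BJ)/def2-SVP in the gas phase, came out 2.9 kcal/mol too large. From one member to the other, the barrier in electronic energy above the separated molecules at ωB97M-V/def2-TZVP//B3LYP-D3(BJ)/def2-SVP in the gas phase of the ethoxycarbonyl member lies 2.1 kcal/mol below that of the dimethoxymethyl member.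

What does each transition state look like? The charges are IAO charges and the bond orders are of Wiberg's kind, in the IAO basis, at B3LYP-D3(BJ)/def2-SVP. The transition state is early in both members. The changed group stands on C8. The bond to ask about is C6-C8, the one that reaches it. The two members are about the same in the share of its change in bond order that C6-C8 has made and the charge on C6, all at the transition state.

How far has the bond at the other alkene carbon come? In the calculation, C4-C2 stands at 24% of its change in bond order at the transition state of the dimethoxymethyl member, while C4-C2 stands at 29% of its change in bond order at the transition state of the ethoxycarbonyl member. At the transition state of the dimethoxymethyl member, C6-C8 and C4-C2 are about equally far along.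

Where does the charge sit? At the carbon with the changed group, the charge on C8 at the transition state of the ethoxycarbonyl member, -0.22 e, is more negative than that at the transition state of the dimethoxymethyl member, -0.18 e. At the carbon with the two methyl groups, the charge on C2 at the transition state of the dimethoxymethyl member, 0.00 e, is more negative than that at the transition state of the ethoxycarbonyl member, 0.04 e. At the methylene end the optimised structures show C4 with a charge of -0.25 e at the transition state of the dimethoxymethyl member, beside C4 with a charge of -0.23 e at the transition state of the ethoxycarbonyl member.

Where does the step end? With the ring closed in each member, the reaction energy in electronic energy between the separate, relaxed molecules of the two sides at ωB97M-V/def2-TZVP//B3LYP-D3(BJ)/def2-SVP in the gas phase for the dimethoxymethyl member, -74.7 kcal/mol, is lower than that for the ethoxycarbonyl member, -72.5 kcal/mol. A further pair of barriers closes the comparison. The barrier in electronic energy above the separated molecules at B3LYP-D3(BJ)/def2-SVP in the gas phase for the ethoxycarbonyl member, 5.2 kcal/mol, is lower than that for the dimethoxymethyl member, 7.1 kcal/mol.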